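`C[Si](C)(C)[C:7]1=[CH:9][C@@H:8](C)[S:4](=O)(=O)[CH2:3]1`

Start with the bonds that have to be made and broken: C8-S4, C3-S4, C8-C9, C7-C3 and C9-C7 are the ones that change in `C[Si](C)(C)[C:7]1=[CH:9][C@@H:8](C)[S:4](=O)(=O)[CH2:3]1>>C[Si](C)(C)[C:7](/[CH:9]=[CH:8]/C)=[CH2:3].O=[S:4]=O`. As drawn, from left to right, this step is a cheletropic loss of sulfur dioxide from a 3-sulfolene to a diene. What do you have in front of you? The reactant, `C[C@@H:8]1[CH:9]=[C:7]([Si](C)(C)C)[CH2:3][S:4]1(=O)=O`, is a five-membered ring of one sulfur and four carbons. Walk round it and you meet S4, which carries two oxygens, then the methylene carbon C3, then C7, then C9, then C8, which is bonded back to S4. The ring double bond runs between C7 and C9.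

Which bonds go? Two bonds break, C8-S4 and C3-S4, both at the sulfur, and S4 leaves with its two oxygens as sulfur dioxide, `O=S=O`. No new bond forms between atoms that were apart. What happens to the carbons left behind? C8-C9 rises to a double bond. C7-C3 rises to a double bond. C9-C7 drops to a single bond. The four carbons C3, C7, C9 and C8 stay joined in one chain, and that chain is the diene `[CH2:3]=[C:7](/[CH:9]=[CH:8]/C)[Si](C)(C)C`, with its double bonds at C7-C3 and C8-C9 and the single bond C9-C7 between them.

What does this step carry at the reacting atoms? C7 bears a trimethylsilyl group, attached through silicon, and it stays on C7 from reactant to product. C7 is bonded to C3, so the silyl group stands one atom along from a carbon that loses its sulfur. C8 bears a methyl group and one hydrogen and is a stereocentre in the reactant. In the diene, C8 is the methyl-bearing end, drawn with the methyl group trans to C7 across C8-C9. C3 bears two hydrogens and no other group, and it ends as a methylene end. C9 bears one hydrogen. The two carbons bonded to S4 therefore differ as drawn: C8 carries the methyl group, and C3 carries none.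

Counted from the minimum at the reactant end of the path, the energies are electronic, at B3LYP-D3(BJ)/def2-SVP in the gas phase; how far a bond has come is measured by the share made of its change in Wiberg bond order from end to end of the path. The step has a barrier of 18.8 kcal/mol and a reaction energy of +2.4 kcal/mol. At the saddle point C8-S4 measures 2.46 Å (bond order 0.27) and C3-S4 measures 2.17 Å (bond order 0.42). At the saddle point the two breaking bonds have come 55% of their way on the mean; its class, 408 steps computed alike, has a median of 54%, with eight of ten from 50% to 58%: this step lies inside that span. Up to a reaction energy of +1.1 kcal/mol, their median, these steps make up the half with the lower reaction energies, with saddle points at a median of 54%; the other half at 55%: within a point of each other: in this class the two halves do not part; this step is of the half with the higher reaction energies. Over 87 classes computed alike the classes' saddle points lie at a median of 27% in the most downhill third of the classes, by their median reaction energies (-107.9 kcal/mol to -31.5 kcal/mol), of 39% in the middle third and of 51% in the third at the uphill end (-9.5 kcal/mol to +39.7 kcal/mol); this step's class, at +1.1 kcal/mol, stands in the last third; for related steps textbooks know this direction, the more downhill the earlier the saddle point, as the Hammond postulate. In this step's class the bonds have come within 4 points of the class's median in eight of ten or more of the steps: so much to allow for on a next step of the class. With the geometries unchanged, a better level, ωB97M-V/def2-TZVP, gives this step a barrier of 33.2 kcal/mol and a reaction energy of +16.0 kcal/mol. At ωB97M-V/def2-TZVP the median reaction energy for this step's class would be about +14 kcal/mol in place of +1.1 kcal/mol.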